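Take the step as drawn and ask which bonds have to be made and which broken: `C[C:5]#[N+:9][CH-:8]/[C:7](C)=[C:10](/c1ccncc1)[CH3:3]>>C/[CH:5]=[N:9]/[CH:8]=[C:7](/C)[C:10](c1ccncc1)=[CH2:3]`. H3-C5 forms and H3-C3 breaks.

As drawn, from left to right, this step is a [1,6] shift of hydrogen from a methyl group, cis to the dipole on the far carbon of the vinyl group, to the nitrile carbon of a C-vinyl nitrile ylide, giving a 2-azatriene.

What do you have on the left? You have the ylide, a neutral molecule with two formal charges. C5 carries a methyl group and is triply bonded to N9, which bears the formal positive charge. N9 is joined to C8, which carries one hydrogen and the formal negative charge. C8 is joined to C7, which carries a methyl group and is doubly bonded to C10. C10 holds two groups: the methyl carbon C3, whose three hydrogens include H3, and a pyridine ring, attached through the ring carbon opposite the ring nitrogen.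

And what do you have on the right? You have the azatriene, with no formal charges. C5 now carries the former H3 beside its methyl group and is doubly bonded to N9. C3-C10 rises to a double bond, which leaves C3 as a methylene end with two hydrogens. C10-C7 drops to a single bond. C7-C8 rises to a double bond, and C8 keeps its one hydrogen.

Both levels are run on one set of geometries, from B3LYP-D3(BJ)/def2-SVP; all energies are electronic energies in the gas phase; by reaction energy is meant the difference between the reactant and the product, each at its lowest located minimum.

For this step the calculation gives a reaction energy of -21.3 kcal/mol at B3LYP-D3(BJ)/def2-SVP and of -26.9 kcal/mol at ωB97M-V/def2-TZVP: the reaction energy shifts by -5.6 kcal/mol.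

Within the class, over 166 counted steps, the median shift is -4.0 kcal/mol and eight of ten fall between -5.5 kcal/mol and -2.6 kcal/mol; this step, not one of those counted, lies under that span.

For a further step of this class, the reaction energy at ωB97M-V/def2-TZVP is estimated as the one at B3LYP-D3(BJ)/def2-SVP less 4.0 kcal/mol, with a margin of 1.5 kcal/mol (how far that span reaches from its median); such a margin covers the move from one level to the other and says nothing of the error left at the second.

Worked on this step, -21.3 kcal/mol less 4.0 kcal/mol makes -25.3 kcal/mol; the value computed at ωB97M-V/def2-TZVP is -26.9 kcal/mol; the two values lie 1.6 kcal/mol apart, outside the margin; the rule aside, 5.6 kcal/mol separates the value at B3LYP-D3(BJ)/def2-SVP from the value at ωB97M-V/def2-TZVP.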